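Which groups sit at the reacting atoms of `COC(=O)[N:2]=[N+:7]=[N-:3].CS[C:8]#[C:9]C>>COC(=O)[n:2]1[n:7][n:3][c:8](SC)[c:9]1C`?

In `COC(=O)[N:2]=[N+:7]=[N-:3]`, N2 stands at one end of a chain of three nitrogens and carries the methyl ester group, bonded through its carbonyl carbon. N7 is the central nitrogen, with a positive formal charge, and N3 is the other end, with a negative formal charge. In `C[C:9]#[C:8]SC`, a triple bond joins C8 and C9. C8 bears a methylthio group through its sulfur, and C9 bears a methyl group.

The step drawn here, read from left to right, is a 1,3-dipolar cycloaddition of an azide to an alkyne.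

Which atoms meet? Two bonds form. N2-C9 joins the nitrogen bearing the ester group to the carbon bearing the methyl group. N3-C8 joins the unsubstituted end of the nitrogen chain to the carbon bearing the sulfur.

What is new in `COC(=O)[n:2]1[n:7][n:3][c:8](SC)[c:9]1C`? It has a five-membered ring of three adjacent nitrogens, N2, N7 and N3, and two carbons, C8 and C9. Within this ring, N2 bears the ester group, C8 the methylthio group and C9 the methyl group.

Barriers from the complex of the two partners, in electronic energy, in the gas phase, on geometries optimised at B3LYP-D3(BJ)/def2-SVP. The barrier of this step: 22.2 kcal/mol at B3LYP-D3(BJ)/def2-SVP; 25.7 kcal/mol at ωB97M-V/def2-TZVP; the move, +3.5 kcal/mol. Its class, 93 steps computed alike, has a median of +3.9 kcal/mol for that change, with eight of ten from +3.0 kcal/mol to +5.0 kcal/mol: this step lies inside that span. What to allow for on a next step of this class computed alike: 1.1 kcal/mol around the barrier at B3LYP-D3(BJ)/def2-SVP with the class's median added, as in eight of ten or more of these steps. This step's own barriers, 22.2 kcal/mol at B3LYP-D3(BJ)/def2-SVP and 25.7 kcal/mol at ωB97M-V/def2-TZVP, differ by 3.5 kcal/mol; after the median is added the sum, 26.1 kcal/mol, stands 0.4 kcal/mol away, within the allowance. This step is not among the 93 steps counted.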